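`O=[C:2]=[CH:7]C(F)(F)F.CC(C)[CH:5]=[O:1]>>CC(C)[C@H:5]1[C@H:7](C(F)(F)F)[C:2](=O)[O:1]1`

`O=[C:2]=[CH:7]F.CC(C)[CH:5]=[O:1]>>CC(C)[C@H:5]1[C@H:7](F)[C:2](=O)[O:1]1`

Taken from left to right as drawn, each of the two reactions is a [2+2] cycloaddition of a ketene with a carbonyl compound to a beta-lactone.

Both reactions share one carbonyl compound, `CC(C)[CH:5]=[O:1]`, in which C5 is double-bonded to O1 and carries an isopropyl group and a hydrogen atom. They also share one change of bonds. On the left-hand side of the trifluoromethyl member this compound stands beside the ketene `O=[C:2]=[CH:7]C(F)(F)F`, and on the left-hand side of the fluoro member beside the ketene `O=[C:2]=[CH:7]F`; in each ketene, C2 is double-bonded to C7 and to an oxygen atom of its own. The right-hand side is one molecule in each case: the beta-lactone `CC(C)[C@H:5]1[C@H:7](C(F)(F)F)[C:2](=O)[O:1]1` for the trifluoromethyl member, the beta-lactone `CC(C)[C@H:5]1[C@H:7](F)[C:2](=O)[O:1]1` for the fluoro member. Its ring has four atoms: C5, C7, C2 and O1. C7-C5 and C2-O1 are new bonds, each linking the ketene to the carbonyl compound. C7-C2 drops to a single bond, and C5-O1 drops to a single bond. The one group that is changed stands on C7: a trifluoromethyl group in the trifluoromethyl member, a fluorine atom in the fluoro member. On both sides of each reaction it is bonded directly to C7, an atom whose bonds change; in the ring, C7 lies between C5 and C2.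

Lower means further towards the negative; at 1.0 kcal/mol or less apart, two reaction energies are too close to call; right-hand side less left-hand side, taken between the separate, relaxed molecules of the two sides: that is either member's reaction energy; what is compared throughout is the electronic reaction energy in the gas phase; at neither level is a structure relaxed again: reactants and products stand as optimised at B3LYP-D3(BJ)/def2-SVP.

The trifluoromethyl member's reaction energy at B3LYP/def2-SVP amounts to -28.5 kcal/mol, the fluoro member's to -40.3 kcal/mol; the two differ by 11.8 kcal/mol, with the fluoro member the lower.

The reaction energies at B3LYP-D3(BJ)/def2-SVP are -34.1 kcal/mol (the trifluoromethyl member) and -44.5 kcal/mol (the fluoro member), so that the fluoro member lies 10.4 kcal/mol lower.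

The difference, the fluoro member's reaction energy less the trifluoromethyl member's, is itself a reaction energy: that of a formal exchange, the fluoro member's reaction run forwards and the trifluoromethyl member's run backwards.

Between B3LYP/def2-SVP and B3LYP-D3(BJ)/def2-SVP the shifts in reaction energy are -5.6 kcal/mol for the trifluoromethyl member, -4.2 kcal/mol for the fluoro member; with its sign, the difference is -11.8 kcal/mol before and -10.4 kcal/mol after the change, 1.4 kcal/mol apart.

In this class, where 461 pairs of 357 reactions are counted, 0.9 kcal/mol is the median size of a difference's change, 5.4 kcal/mol that of a reaction energy's shift; in eight pairs out of ten the change is 1.5 kcal/mol or less; a lower member is named at B3LYP/def2-SVP in 396 pairs; at B3LYP-D3(BJ)/def2-SVP that member stays lower in 379, gives way in none, and the call is too close in 17; this pair was itself counted for the class.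

On a further pair from this class, take the difference as it stands at B3LYP/def2-SVP and use that value at B3LYP-D3(BJ)/def2-SVP: eight pairs out of ten stay within 1.5 kcal/mol; in 379 of the 396 ranked pairs the lower member stays the same; a difference changes by 0.9 kcal/mol in the median, a reaction energy on its own shifts by 5.4 kcal/mol: at least twice as much; the 1.5 kcal/mol reflects how the differences scatter, not how accurate either level is.

Held against that rule, this pair's difference changes by 1.4 kcal/mol, within the rule's 1.5 kcal/mol; at B3LYP/def2-SVP as at B3LYP-D3(BJ)/def2-SVP, the lower reaction energy belongs to the fluoro member.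

How often such an estimate holds was counted on some computed cases of the class; for further cases it may hold less often.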